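In `[CH:7]#[N+:5][NH-:6].CC(C)[C:3](C)=[CH2:2]>>CC(C)[C@:3]1(C)[NH:6][N:5]=[CH:7][CH2:2]1` the bonds to be made are C7-C2 and N6-C3, and no bond is broken outright; the drawing also shows a change of order in C7-N5 and in C2-C3. The step drawn here, read from left to right, is a 1,3-dipolar cycloaddition of a nitrile imine to an alkene.

The nitrile imine is a chain of three heavy atoms. C7 is its terminal carbon; it bears one hydrogen and is joined to N5 by a triple bond. N5 stands in the middle of the chain, carries the formal positive charge and has no hydrogen of its own. N6, at the other end, carries the formal negative charge, bears one hydrogen and is joined to N5 by a single bond. The alkene has its double bond between C2 and C3. C2 is a methylene end with two hydrogens and no other substituent. C3 bears a methyl group and an isopropyl group.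

The new carbon-carbon bond C7-C2 joins the terminal carbon of the nitrile imine to the methylene end of the alkene. The new carbon-nitrogen bond N6-C3 joins the other end of the chain to the substituted alkene carbon. C2-C3 drops to a single bond, and C7-N5 drops to a double bond. The two formal charges of the nitrile imine are gone in the product, a five-membered ring of C3, N6, N5, C7 and C2. In that ring C3 is a stereocentre, drawn with one configuration, that bears the methyl group, the isopropyl group, N6 and C2; N6 and C7 each keep their hydrogen.

Counted from the separated molecules: electronic energies, gas phase, geometries from B3LYP-D3(BJ)/def2-SVP throughout. This step's barrier reads 11.3 kcal/mol at B3LYP/def2-SVP and 4.5 kcal/mol at B3LYP-D3(BJ)/def2-SVP, a move by -6.8 kcal/mol. Of its class 173 steps are computed alike: for them that move has a median of -6.6 kcal/mol, and eight of ten lie between -7.9 kcal/mol and -5.7 kcal/mol: this step lies inside that span. In eight of ten or more of these steps the class's median, added to the barrier at B3LYP/def2-SVP, gave the barrier at B3LYP-D3(BJ)/def2-SVP to within 1.3 kcal/mol: on a next step of the class computed alike allow for that much. On this step itself 11.3 kcal/mol with the median added gives 4.7 kcal/mol, 0.2 kcal/mol from the 4.5 kcal/mol at B3LYP-D3(BJ)/def2-SVP: within that allowance; taken as it is, the barrier at B3LYP/def2-SVP misses that at B3LYP-D3(BJ)/def2-SVP by 6.8 kcal/mol; this step is one of the 173 steps counted.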